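`N#C[C:2]([CH:8]=[CH2:9])=[CH2:4].C[C:3](c1ccco1)=[S:5]>>C[C@@:3]1(c2ccco2)[CH2:4][C:2](C#N)=[CH:8][CH2:9][S:5]1`

`O=C[C:2]([CH:8]=[CH2:9])=[CH2:4].C[C:3](c1ccco1)=[S:5]>>C[C@:3]1(c2ccco2)[CH2:4][C:2](C=O)=[CH:8][CH2:9][S:5]1`

Read from left to right, both reactions drawn here are of one class: each is a hetero-Diels-Alder reaction of a diene with a thiocarbonyl compound.

The two structures differ in one group: the cyano member bears a cyano group on C2, and the formyl member bears a formyl group on that same atom. Each diene is a chain of four carbons in the sequence C4, C2, C8, C9, with double bonds at C4-C2 and C8-C9 and a single bond at C2-C8; C2 is an inner carbon of this chain. The partner is the same thiocarbonyl compound in both members: C3 carries a methyl group and a furan ring and is double-bonded to S5. In both reactions two bonds form, C4-C3 and C9-S5, joining the ends of the diene to the two atoms of the thiocarbonyl group. C3-S5 drops to a single bond, C4-C2 drops to a single bond, C8-C9 drops to a single bond, and C2-C8 rises to a double bond. The changed group sits on C2, an atom that gains no new bonding partner and loses none; C2 stands directly next to C4, which gains one. Each product is a ring of six atoms, five carbons and one sulfur, running S5, C3, C4, C2, C8, C9. Its one ring double bond is C2-C8, C3 bears the methyl group and the furan ring, and the cyano or formyl group remains on C2.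

A barrier means, for both members, the height above the separated molecules; the numbers compared are electronic energies in the gas phase; one set of geometries, from B3LYP-D3(BJ)/def2-SVP, serves both levels; a gap is called only where it is larger than 1.0 kcal/mol. The members are compared by their exo transition states, and the endo ones are left out. The cyano member comes to a barrier of 18.6 kcal/mol at B3LYP/def2-SVP, the formyl member to one of 17.7 kcal/mol, a gap of 0.9 kcal/mol: too close to call. At B3LYP-D3(BJ)/def2-SVP the calculation gives 7.9 kcal/mol for the cyano member and 6.7 kcal/mol for the formyl member; between the two lies a gap of 1.2 kcal/mol, the formyl member being the lower. From B3LYP/def2-SVP to B3LYP-D3(BJ)/def2-SVP the cyano member's barrier moves by -10.7 kcal/mol and the formyl member's by -11.0 kcal/mol; the gap, the formyl member's barrier less the cyano member's, goes from -0.9 kcal/mol to -1.2 kcal/mol: a move of 0.3 kcal/mol. Over 80 counted pairs, made of 107 reactions of this class, the same change of level moves a barrier by 11.7 kcal/mol in the median and a pair's gap by 0.5 kcal/mol, sizes without sign; eight of ten gaps move by 1.2 kcal/mol or less; 46 of the pairs have a gap that is called at B3LYP/def2-SVP: at B3LYP-D3(BJ)/def2-SVP the order is kept in 38 of these, turned round in 1 and too close to call in 7; this pair is among those counted. Where a further pair of the class comes in, the gap at B3LYP/def2-SVP stands for the gap at B3LYP-D3(BJ)/def2-SVP, give or take 1.2 kcal/mol in eight cases of ten; against a gap's 0.5 kcal/mol, a barrier's own median move is 11.7 kcal/mol: twice as much or more; what is counted is what the change of level does to a pair's gap, not the error of either level. This pair's own move of the gap, 0.3 kcal/mol, lies within the 1.2 kcal/mol that covers eight cases of ten; too close to call at B3LYP/def2-SVP, the pair's order is called at B3LYP-D3(BJ)/def2-SVP: the formyl member has the lower barrier.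

How often such an estimate holds was counted on some computed cases of the class; for further cases it may hold less often.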